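For the step `[BH3-:6][NH3+:8].N#Cc1cccc([C:3](C2CC2)=[O:7])c1>>[BH2:6][NH2:8].N#Cc1cccc([C@@H:3](C2CC2)[OH:7])c1`, which bonds have to be made and broken, and what does its barrier come to in two calculations on one set of geometries? As drawn, from left to right, this step is a transfer of two hydrogens from an amine borane to a carbonyl group. The bonds to make and break are these: H8-O7 forms, H6-C3 forms, H8-N8 breaks and B6-H6 breaks. C3-O7, drawn as a double bond in the ketone, drops to a single bond. The molecule `[BH3-:6][NH3+:8]` is the amine borane: B6 carries a formal negative charge and three hydrogens, H6 among them, and N8 carries a formal positive charge and three hydrogens, H8 among them. B6 and N8 are bonded to each other. The molecule `N#Cc1cccc([C:3](=[O:7])C2CC2)c1` is the ketone that holds the carbonyl group: C3 is double-bonded to O7 and also bears a cyclopropyl group and a benzene ring. The cyclopropyl group is a three-membered ring of carbon atoms. The benzene ring carries a cyano group in the meta position relative to C3. The cyano group and the cyclopropyl group hold none of the bonds that change. In the product `N#Cc1cccc([C@H:3]([OH:7])C2CC2)c1`, C3 bears the former H6, O7 bears the former H8 as a hydroxyl group, and C3 is a stereocentre with four different groups, drawn as one configuration. In the product `[BH2:6][NH2:8]`, B6 and N8 each bear two hydrogens, and the formal charges are gone. The geometries come from B3LYP-D3(BJ)/def2-SVP; the barriers, electronic energies in the gas phase, count from the separated molecules. At B3LYP-D3(BJ)/def2-SVP this step's barrier is 2.3 kcal/mol, at B3LYP-D3(BJ)/def2-TZVP 6.0 kcal/mol: a move by +3.7 kcal/mol. Of its class 34 steps are computed alike: for them that move has a median of +3.5 kcal/mol, and eight of ten lie between +3.1 kcal/mol and +4.0 kcal/mol: this step lies inside that span. What to allow for on a next step of this class computed alike: 0.5 kcal/mol around the barrier at B3LYP-D3(BJ)/def2-SVP with the class's median added, as in eight of ten or more of these steps. This step's own sum, 5.8 kcal/mol, misses its barrier at B3LYP-D3(BJ)/def2-TZVP by 0.2 kcal/mol: within the allowance.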